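The drawing: `c1(ccc(cc1Cl)NC(O[CH2:8]Cc1ncccc1)=S)C.c1cc2c(cc1)C([N:9](C2=O)[O:3])=O>>c1nc(C[CH:8]OC(Nc2cc(c(cc2)C)Cl)=S)ccc1.O=C1[N:9](C(c2c1cccc2)=O)[OH:3]`. On the left, C8 is a methylene carbon carrying H8. It is bonded to an oxygen that leads on to the thiocarbonyl group, and to a second methylene carbon that carries the pyridine ring. In the partner, the radical oxygen O3 sits on N9 of the phthalimide ring. On the right, the former H8 sits on O3 and C8 is the radical carbon, so the C8-H8 bond breaks and the H8-O3 bond forms.

The drawing shows a hydrogen atom transfer to the phthalimide N-oxyl radical.

The forecaster had the drawings, the changing bonds, the method and the questions, and no number. The forecaster reasoned that C8 would get no delocalisation from the pyridine ring. The only help at C8 should come from the lone pair on the neighbouring oxygen, and that lone pair should be partly drawn into the thiocarbonyl group. The forecaster concluded that the C8-H8 bond would stay fairly strong. The new H8-O3 bond was expected to be relatively weak because the oxyl radical should be stabilised and the imide should be electron-poor, but the second reason is mistaken, as electron withdrawal by the imide's carbonyl groups strengthens this bond. The forecaster expected the transfer to cost energy, with a somewhat late transition state and H8 slightly closer to O3 than to C8. Loss of zero-point energy from the stretching C8-H8 mode should take something off the electronic barrier, and the entropy change should be slightly unfavourable. The forecaster inferred its free energy barrier from these terms.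

Now the calculation. For everything below, the zero is the partners' complex, with gas-phase free energy (298 K, 1 atm, low modes after Grimme). OrbMol v2 (a neural network potential) gave both geometries and energies. The potential approximates ωB97M-V with def2-TZVPD. Electronic energies were corrected by a small network taught on similar steps at the potential's target DFT level.

For the balance of the whole step, the computation returns a 17.2 kcal/mol reaction energy from the first minimum to the last, with the products still together as one complex. The step itself carries a 24.2 kcal/mol barrier. The blind guess of 14.5 kcal/mol for the barrier came out 9.7 kcal/mol too low. The start is one located arrangement of the partners, in one conformer, which need not be the lowest.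

Now the geometry, bond by bond. Take C8-H8 next: the optimised structures have C8-H8 measuring 1.09 Å at the path's reactant end and C8-H8 measuring 1.35 Å in the transition structure. The guess of 1.32 Å for C8-H8 ended up 0.03 Å too short.

N9-O3 belongs in these notes as well, with N9-O3 at 1.25 Å at the path's reactant end, N9-O3 measuring 1.33 Å in the transition structure and N9-O3 measuring 1.37 Å at the end of the path.

The remaining bond is H8-O3, with H8-O3 at 0.98 Å at the end of the path and H8-O3 measuring 1.19 Å in the transition structure. The guess of 1.19 Å for H8-O3 turned out right to the printed digit. Thermal terms were taken from the uncorrected potential.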